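`C[c:5]1[n:8][n:2](C2CCCC2)[c:7](=O)[o:1]1`

Start with what hangs on the ring. A methyl group sits on C5, a cyclopentyl group sits on N2, and C7 carries a doubly bonded oxygen that stands outside the ring. The ring itself holds five atoms. Now read the reaction as drawn: `C[c:5]1[n:8][n:2](C2CCCC2)[c:7](=O)[o:1]1>>C[C:5]#[N+:8][N-:2]C1CCCC1.O=[C:7]=[O:1]`. The step drawn here, read from left to right, is a loss of carbon dioxide from a 1,3,4-oxadiazol-2(3H)-one to a nitrile imine. Which bonds have to go? C5-O1 breaks and N2-C7 breaks. On the right you see C5 and N8 drawn with a triple bond between them, a positive charge on N8 and a negative charge on N2. C7 and O1 leave in carbon dioxide, where C7 is doubly bonded to both oxygens.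

How high should the climb be, judging from the structures alone? The forecaster reasoned that both ring bonds had to stretch before carbon dioxide took shape. It expected a high barrier since no strong donor would stand ready to stabilize the new dipole. The forecaster expected an uphill reaction energy too. The forecaster reasoned that the new pi bond in carbon dioxide would not repay the two broken sigma bonds and the high-energy dipole left behind.

So what does the calculation say? Before any number, fix the convention: what follows is electronic energy at ωB97M-V/def2-TZVP on geometries from B3LYP-D3(BJ)/def2-SVP in the gas phase wherever nothing else is named, with each barrier counted from the reactant at its lowest located minimum. For this ring the calculation arrives at a barrier in electronic energy above the reactant at its lowest located minimum at ωB97M-V/def2-TZVP//B3LYP-D3(BJ)/def2-SVP in the gas phase that comes to 60.5 kcal/mol. The blind forecast of 38.0 kcal/mol for the barrier in electronic energy above the reactant at its lowest located minimum at ωB97M-V/def2-TZVP//B3LYP-D3(BJ)/def2-SVP in the gas phase was 22.5 kcal/mol too low.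

Now walk through the kinds of energy, one at a time. Zero-point energy is the vibrational energy that a molecule keeps even at absolute zero. Count it and you reach a barrier in electronic energy with zero-point energy above the reactant at its lowest located minimum at ωB97M-V/def2-TZVP//B3LYP-D3(BJ)/def2-SVP in the gas phase that comes to 57.0 kcal/mol. Enthalpy brings you to a barrier in enthalpy above the reactant at its lowest located minimum at ωB97M-V/def2-TZVP//B3LYP-D3(BJ)/def2-SVP in the gas phase that comes to 57.9 kcal/mol. Next comes a barrier in free energy (harmonic, 1 atm) above the reactant at its lowest located minimum at ωB97M-V/def2-TZVP//B3LYP-D3(BJ)/def2-SVP in the gas phase that comes to 54.9 kcal/mol. A second treatment of the low modes gives a barrier in free energy (low modes after Grimme, 1 atm) above the reactant at its lowest located minimum at ωB97M-V/def2-TZVP//B3LYP-D3(BJ)/def2-SVP in the gas phase that comes to 55.5 kcal/mol. What about the standard state? Switch it and you read a barrier in free energy (harmonic, 1 M) above the reactant at its lowest located minimum at ωB97M-V/def2-TZVP//B3LYP-D3(BJ)/def2-SVP in the gas phase that comes to 54.9 kcal/mol. With the low modes treated the second way, you land on a barrier in free energy (low modes after Grimme, 1 M) above the reactant at its lowest located minimum at ωB97M-V/def2-TZVP//B3LYP-D3(BJ)/def2-SVP in the gas phase that comes to 55.5 kcal/mol.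

Where do you start counting? The other starting point yields a barrier in electronic energy above the minimum at the reactant end of the path at ωB97M-V/def2-TZVP//B3LYP-D3(BJ)/def2-SVP in the gas phase that comes to 60.4 kcal/mol.

Where does the step lead? You get a 50.5 kcal/mol reaction energy in electronic energy between the minima at the two ends of the path at ωB97M-V/def2-TZVP//B3LYP-D3(BJ)/def2-SVP in the gas phase. You also meet a 44.8 kcal/mol reaction energy in electronic energy between the minima at the two ends of the path at B3LYP-D3(BJ)/def2-SVP in the gas phase. Finally you have a 54.4 kcal/mol reaction energy in electronic energy between the separate, relaxed molecules of the two sides at ωB97M-V/def2-TZVP//B3LYP-D3(BJ)/def2-SVP in the gas phase. The blind forecast of 24.0 kcal/mol for the reaction energy in electronic energy between the separate, relaxed molecules of the two sides at ωB97M-V/def2-TZVP//B3LYP-D3(BJ)/def2-SVP in the gas phase was 30.4 kcal/mol too low.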